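Look at the reaction as drawn, and begin with what sits at the atoms that react: `Fc1ccc(-c2cc[n:5][c:4]([N:7]=[N+:9]=[N-:3])c2)cc1>>Fc1ccc(-c2cc[n:5]3[n:3][n:9][n:7][c:4]3c2)cc1`. As drawn, from left to right, this step is an azide-tetrazole ring closure.

What do you have on the left? One molecule, built on a pyridine ring whose ring nitrogen is labelled N5. Directly beside N5 stands the ring carbon C4, and C4 carries the azide group, a chain of three nitrogens. Read that chain outward from the ring: N7 is bonded to C4 by a single bond, N9 is the central nitrogen with a formal plus charge, and N3 is the terminal nitrogen with a formal minus charge. The chain is drawn with a double bond on each side of N9. N5 carries no substituent. What else is on the molecule? The ring carbon opposite N5, two bonds away from C4, carries a phenyl ring with a fluorine in the para position.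

Which bonds have to change? You can see that the terminal nitrogen must reach the ring nitrogen: N5-N3 forms, and it is the one new bond. Nothing breaks as drawn. C4-N7 gains double-bond character. N7-N9 and N9-N3, drawn as double bonds in the azide, become aromatic ring bonds of the product.

And what is new on the right? A five-membered tetrazole ring made of N5, N3, N9, N7 and C4, which shares N5 and C4 with the six-membered ring. N5 now bears N3, and the formal charges are gone.

Gas phase, electronic energies, barriers from the reactant at its lowest located minimum; the geometries come from B3LYP-D3(BJ)/def2-SVP. At B3LYP-D3(BJ)/def2-SVP this step's barrier is 20.6 kcal/mol, at B3LYP-D3(BJ)/def2-TZVP 20.5 kcal/mol: a move by -0.1 kcal/mol. Eight of ten of the 355 steps of its class computed alike show a move between -0.5 kcal/mol and +0.7 kcal/mol, with a median of -0.1 kcal/mol: this step lies inside that span. Between B3LYP-D3(BJ)/def2-SVP and B3LYP-D3(BJ)/def2-TZVP the class's median move is small, -0.1 kcal/mol: on a next step of this class computed alike it is the allowance that counts: 0.8 kcal/mol around the barrier at B3LYP-D3(BJ)/def2-SVP with the median added, as in eight of ten or more of these steps. For this step the sum is 20.5 kcal/mol and the barrier at B3LYP-D3(BJ)/def2-TZVP 20.5 kcal/mol: 0.0 kcal/mol apart, within the allowance.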